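Notes to self, starting with what hangs on the reacting atoms in `CC(=O)OC[C:8](COC(C)=O)=[C:4]=O.FC(F)(F)[C:6]#[CH:9]>>CC(=O)OC[C:8]1(COC(C)=O)[C:4](=O)[CH:9]=[C:6]1C(F)(F)F`: C8 bears two identical arms, each a methylene carbon carrying an acetate ester through its oxygen, C4 bears the ketene oxygen, C6 bears the trifluoromethyl group, and C9 bears one hydrogen.

The step drawn here, read from left to right, is a [2+2] cycloaddition of a ketene with an alkyne to a cyclobutenone.

The left side has two separate molecules. One is `CC(=O)OC[C:8](=[C:4]=O)COC(C)=O`, a ketene. C8 is its substituted end, double-bonded to C4, and C4 is the central carbon, double-bonded to oxygen as well. The other is `[CH:9]#[C:6]C(F)(F)F`, a terminal alkyne, with C6 and C9 joined by a triple bond.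

The right side has one molecule, `CC(=O)OCC1(COC(C)=O)C(=O)C=C1C(F)(F)F`, a cyclobutenone. Its ring has four carbons and carries a ketone and a carbon-carbon double bond.

Two bonds form. C8-C6 is a new bond between the substituted end of the ketene and the inner carbon of the alkyne. C4-C9 is a new bond between the central carbon of the ketene and the terminal carbon of the alkyne. C8-C4 drops to a single bond. C9-C6, a triple bond on the left, is a double bond on the right. In the product C8 has four carbon neighbours: C4, C6 and the two methylene carbons.

The two levels differ in how the energy is computed, not in the structures: the geometries are those of B3LYP-D3(BJ)/def2-SVP; the comparison is of electronic energies in the gas phase; a reaction energy is the difference between the separate, relaxed molecules of the two sides.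

The reaction energy of this step is -41.3 kcal/mol at B3LYP/def2-SVP, -50.0 kcal/mol at B3LYP-D3(BJ)/def2-SVP, a shift of -8.7 kcal/mol.

Among the 108 steps counted for this class, shifts run from -8.9 kcal/mol to -4.2 kcal/mol in eight cases of ten, with a median of -6.2 kcal/mol; among those counted, this step lies inside that span.

For a further step of this class, its reaction energy at B3LYP/def2-SVP less 6.2 kcal/mol stands for the one at B3LYP-D3(BJ)/def2-SVP, usually to within 2.7 kcal/mol, as far as that span reaches from the median; the margin tells how well the one level can stand in for the other in this class, not how accurate either is.

Worked on this step, -41.3 kcal/mol less 6.2 kcal/mol makes -47.5 kcal/mol; the calculation at B3LYP-D3(BJ)/def2-SVP has -50.0 kcal/mol; the two values lie 2.5 kcal/mol apart, inside the margin; without the median shift the two values lie 8.7 kcal/mol apart.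

How often such an estimate holds was counted on some computed cases of the class; for further cases it may hold less often.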